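In `C[N+:9]([BH3-:6])=[C:5](C1CC1)C1CC1>>C[N:9]([BH2:6])[CH:5](C1CC1)C1CC1`, the bond H6-C5 has to be made and the bond B6-H6 has to be broken. As drawn, from left to right, this step is a hydride shift from boron to carbon in the Lewis adduct of a borane and an imine. The step starts from the Lewis adduct of the borane and the imine, and the B-N bond stays; the saddle point and the path are computed here for that adduct alone, in the gas phase. The reactant `[BH3-:6][N+:9](C)=[C:5](C1CC1)C1CC1` is a neutral molecule with two formal charges: N9 is drawn positive and B6 negative. B6 carries three hydrogens, H6 among them, and its fourth bond runs to N9. N9 also bears a methyl group and is joined to C5 by a double bond. C5 carries no hydrogen in the reactant; its other two partners are cyclopropyl groups, each a three-membered ring attached through one of its carbons. The product `[BH2:6][N:9](C)[CH:5](C1CC1)C1CC1` is drawn with no formal charges. C5-N9 drops to a single bond. C5 then has four single bonds, to N9, to the former H6 and to the two cyclopropyl groups. B6 has two hydrogens and N9 as its three partners, and N9 has three partners of its own: the methyl carbon, B6 and C5. The structures are the gas-phase ones throughout, and a solvent model is laid on them in single-point calculations; the level is B3LYP-D3(BJ)/def2-SVP throughout, and the kind of energy is electronic; a barrier is counted from the reactant at its lowest located minimum. For this step the calculation gives a barrier of 24.1 kcal/mol in the gas phase and of 26.3 kcal/mol in a conductor-like polarizable continuum model of toluene, a shift of +2.2 kcal/mol with the change of medium. Taking the 108 counted steps of the class together, the shifts centre on a median of +1.4 kcal/mol, with eight of ten inside +1.0 kcal/mol to +1.8 kcal/mol; this step, itself counted, lies above that span. Should a further step of the class come up, the barrier in the conductor-like model of toluene is estimated as the one in the gas phase plus 1.4 kcal/mol, plus or minus 0.4 kcal/mol (so far does the span reach from its median); what the margin covers is the shift's spread among the counted steps, not a model's error. On the present step 24.1 kcal/mol plus 1.4 kcal/mol comes out at 25.5 kcal/mol; computed in the conductor-like model of toluene, the barrier is 26.3 kcal/mol, and that leaves 0.8 kcal/mol, outside the margin; had nothing been added, 2.2 kcal/mol would lie between the two.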